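Does the ring drawn here close through both new bonds in step, or does one of them run ahead of the other? The reaction as drawn is `C[C:8](C)=[S+:4][O-:3].Clc1cccc([C:9]#[CH:2])c1>>C[C:8]1(C)[S:4][O:3][C:9](c2cccc(Cl)c2)=[CH:2]1`. The step drawn here, read from left to right, is a 1,3-dipolar cycloaddition of a sulfine (a thiocarbonyl oxide) to an alkyne. Partner A is `C[C:8](C)=[S+:4][O-:3]`, which bears O3, S4 and C8, and partner B is `[CH:2]#[C:9]c1cccc(Cl)c1`, which bears C2 and C9.

C8 carries two methyl groups and a double bond to S4, which bears a positive formal charge; O3, on S4, bears the negative one. C9 carries the chlorophenyl ring and C2 carries a hydrogen, with a triple bond joining the two. Two bonds form: C8-C2 and O3-C9. C8-S4 drops to a single bond, and C2-C9 is drawn double in the product. C8, S4, O3, C9 and C2 then make a five-membered ring.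

Which frontier pairing of the two partners offers the narrower gap? The gap from the HOMO of partner A to the LUMO of partner B at B3LYP-D3(BJ)/def2-SVP, 5.0 eV, and the gap from the HOMO of partner B to the LUMO of partner A at B3LYP-D3(BJ)/def2-SVP, 5.0 eV, are about the same.

How far apart do the reacting atoms stand at the saddle point? The optimised structure, with a single imaginary frequency of 408i cm-1, has C8-C2 at 2.07 Å and O3-C9 at 2.42 Å at the transition state. Next comes the measure of how far each bond has come. Charges are IAO charges and bond orders are Wiberg bond orders in the IAO basis, at B3LYP-D3(BJ)/def2-SVP. The two forming bonds appear as C8-C2 with a bond order of 0.42 at the transition state and O3-C9 with a bond order of 0.21. C8-C2 stands at 41% of its change in bond order, and O3-C9 stands at 20% of its change in bond order. What does the motion across the saddle point involve? Of the stretching of the two forming bonds in the imaginary mode, C8-C2 makes up 78%. As for the sequence, along the path C8-C2 changes before O3-C9, and along the path the bonds change in one stage. And where between the two ends does this structure lie? The two forming bonds have made 31% of their change in bond order on average at the transition state, and this is an early transition state.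

Now the energies are needed. The setting, unless another is named: electronic energy, PBE0-D3(BJ)/def2-SVP//B3LYP-D3(BJ)/def2-SVP, the gas phase, with a barrier measured from the complex of the two partners. What does it cost to bend each partner into this shape? The electronic distortion energy of partner A at B3LYP-D3(BJ)/def2-SVP in the gas phase, 16.4 kcal/mol, is larger than that of partner B, 10.6 kcal/mol. What do the bent partners get back from each other? The calculation finds an electronic interaction energy of -14.1 kcal/mol between the two distorted partners at the transition state at B3LYP-D3(BJ)/def2-SVP in the gas phase. How high is the barrier, and how much does its height depend on the method? One set of structures, the saddle point and the minima on both sides as optimised at B3LYP-D3(BJ)/def2-SVP, gives a barrier in electronic energy above the complex of the two partners in the gas phase of 22.5 kcal/mol at B3LYP-D3(BJ)/def2-SVP, 20.4 kcal/mol at B3LYP/6-31G(d), 30.8 kcal/mol at M06-2X/def2-TZVP, 25.8 kcal/mol at PBE0-D3(BJ)/def2-TZVP and 21.2 kcal/mol at PBE0-D3(BJ)/def2-SVP. Where does the step end? The path closes with a reaction energy of -58.2 kcal/mol between the minima at the two ends of the path, in electronic energy at PBE0-D3(BJ)/def2-SVP//B3LYP-D3(BJ)/def2-SVP in the gas phase. Oxidised sulfur needs a larger basis than def2-SVP. On the same geometries the more reliable ωB97M-V/def2-TZVP gives this step a barrier of 30.4 kcal/mol and a reaction energy of -42.0 kcal/mol.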